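The step is drawn as `Cl[C:2]#[N+:5][O-:1].FC(F)[C:7](C(F)(F)F)=[O:3]>>FC(F)[C@:7]1(C(F)(F)F)[O:1][N:5]=[C:2](Cl)[O:3]1`. C2 carries a chlorine atom and is triply bonded to N5, which has a formal positive charge; O1, on the other side of N5, has a formal negative charge. C7 carries a trifluoromethyl group and a difluoromethyl group and is double-bonded to O3. Partner A is `[O-:1][N+:5]#[C:2]Cl`, which bears O1, C2 and N5, and partner B is `[O:3]=[C:7](C(F)F)C(F)(F)F`, which bears O3 and C7. The step drawn here, read from left to right, is a 1,3-dipolar cycloaddition of a nitrile oxide to a carbonyl group. Two bonds form, C2-O3 and O1-C7, and they close a five-membered ring of O1, N5, C2, O3 and C7. In the product C2-N5 is drawn as a double bond and O3-C7 as a single bond, while the chlorine atom stays on C2 and both fluorinated groups stay on C7.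

What does the structure at the top of the path look like? How long are the two new bonds there, how far has each come, and what has happened to the bonds of the partners? Which partner gives electrons, what does it cost to bend each one into shape, and how high is the barrier?

In the transition state the reacting atoms form a ring of five atoms, with lengths of 2.04 Å for C2-O3 and 2.06 Å for O1-C7 at the transition state. These contacts end as bonds, with a C2-O3 distance of 1.36 Å at the product end of the path and an O1-C7 distance of 1.42 Å. By bond order is meant the Wiberg bond order in the IAO basis, by charge the IAO charge, at B3LYP-D3(BJ)/def2-SVP. The transition state has C2-O3 with a bond order of 0.25 at the transition state and O1-C7 with a bond order of 0.31. Among the bonds inherited from the partners, it has C2-N5 with a bond order of 2.12, O3-C7 with a bond order of 1.61 and O1-N5 with a bond order of 1.32. The two forming bonds have made 27% of their change in bond order on average. The path has a single stage, and this is an early transition state.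

For the energies that come next, the level is ωB97M-V/def2-TZVP//B3LYP-D3(BJ)/def2-SVP in the gas phase and the energies are given in electronic energy, unless something else is named; a barrier is counted from the complex of the two partners. On the flow of electrons, the gap from the HOMO of partner A to the LUMO of partner B at B3LYP-D3(BJ)/def2-SVP, 4.6 eV, is smaller than the gap from the HOMO of partner B to the LUMO of partner A at B3LYP-D3(BJ)/def2-SVP, 8.1 eV. Partner A has given up 0.15 e of charge at the transition state. Bending the partners into shape has a price: the electronic distortion energy of partner B at B3LYP-D3(BJ)/def2-SVP in the gas phase, 5.9 kcal/mol, is smaller than that of partner A, 18.9 kcal/mol. Opposite these costs stands an electronic interaction energy of -25.2 kcal/mol between the two distorted partners at the transition state at B3LYP-D3(BJ)/def2-SVP in the gas phase. The calculation gives a barrier of 10.1 kcal/mol in electronic energy above the complex of the two partners at ωB97M-V/def2-TZVP//B3LYP-D3(BJ)/def2-SVP in the gas phase. The path ends in the product with a -44.0 kcal/mol reaction energy in electronic energy between the minima at the two ends of the path at ωB97M-V/def2-TZVP//B3LYP-D3(BJ)/def2-SVP in the gas phase.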